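The bonds that have to be made and broken are read from the labels of `O=[S@@:3]1[CH2:6][CH:1]=[CH:7][C@@H:9](c2ccncc2)[O:2]1>>O=[S:3]=[O:2].c1cc(/[CH:9]=[CH:7]/[CH:1]=[CH2:6])ccn1`. As drawn, from left to right, this step is a retro-hetero-Diels-Alder loss of sulfur dioxide from a sultine to a diene. C6-S3 and C9-O2 are the two bonds that break, and both lie in the ring of the reactant. That ring has six members, in the sequence S3, C6, C1, C7, C9, O2. S3 carries a further oxygen outside the ring, doubly bonded and unlabelled. C6 is a methylene group within the ring. C9 bears one hydrogen and a pyridine ring, attached through the ring carbon para to the nitrogen. S3 and C9 are both drawn as stereocentres with a defined configuration, and neither remains one on the product side.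

Two molecules stand on the product side. The first is sulfur dioxide, in which S3 holds O2 and the oxygen it carried in the reactant; O2-S3 rises to a double bond. The second is an open-chain diene with the pyridine ring at one terminus and C6 as the methylene end at the other. In this chain C6-C1 rises to a double bond, C7-C9 rises to a double bond, and C1-C7 drops to a single bond. C7-C9 is drawn with trans geometry. Each of these changed bonds joins two atoms that are already bonded in the reactant, and the drawing contains no bond between atoms that were previously unconnected.

The geometries, the harmonic frequencies and the energies all come from one level, B3LYP-D3(BJ)/def2-SVP in the gas phase; both reaction energies are differences between the separate, relaxed molecules of the two sides, product side less reactant side; throughout this class one molecule becomes two; 298.15 K, every species an ideal gas at 1 atm. The correction of this step is -15.9 kcal/mol: its reaction energy is 9.3 kcal/mol in electronic energy and -6.6 kcal/mol in free energy. -13.8 kcal/mol is the entropy term by itself: splitting one molecule into two trades vibration for translation and rotation; the rest of the correction, -2.1 kcal/mol, is zero-point energy and thermal enthalpy. Leaving the class aside and counting all 8,144 computed steps in which one molecule becomes two, none larger than 24 non-hydrogen atoms, the median correction is -15.1 kcal/mol, four in five from -17.1 kcal/mol to -13.3 kcal/mol; for a step whose class is not counted, that gives: electronic reaction energy less 15.1 kcal/mol, margin 2.0 kcal/mol. The margin is too narrow for some kinds of splitting, though, which take off about 18 kcal/mol. In this one class 326 steps are counted: median correction -16.3 kcal/mol, four fifths of them between -17.0 kcal/mol and -15.7 kcal/mol; this step lies inside that range. To estimate the reaction energy in free energy of a further step of this class, take 16.3 kcal/mol off its electronic reaction energy and allow 0.7 kcal/mol, that range's farthest reach from its median; neither margin says how accurate a reaction energy is at this level: each measures the spread of the correction. This step by the coarser rule: -5.8 kcal/mol, against -6.6 kcal/mol from the calculation, a gap of 0.8 kcal/mol, inside that rule's margin of 2.0 kcal/mol. By the class's median, 9.3 kcal/mol less 16.3 kcal/mol, the estimate for this step is -7.0 kcal/mol: a gap of 0.4 kcal/mol to the computed -6.6 kcal/mol, inside the class's margin of 0.7 kcal/mol; of the two the class's rule lands nearer.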